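`CC(C)C[C:5]1=[C:4](C(F)(F)F)[N:8](C)[C:2](=[O:9])[C:1]1=O`

N8-C2 and C2-C1 are the bonds to track, in this labelled drawing: `CC(C)C[C:5]1=[C:4](C(F)(F)F)[N:8](C)[C:2](=[O:9])[C:1]1=O>>CC(C)C[C:5](/[C:4](C(F)(F)F)=[N:8]/C)=[C:1]=O.[C-:2]#[O+:9]`. The step drawn here, read from left to right, is a loss of carbon monoxide from a pyrrole-2,3-dione to an imidoylketene. Both of those bonds break, and the product side shows no bond between atoms that are unbonded on the left. Left side: one molecule, `CC(C)C[C:5]1=[C:4](C(F)(F)F)[N:8](C)[C:2](=[O:9])[C:1]1=O`, built on a five-membered ring. The ring runs C5, C4, N8, C2, C1 and closes back on C5. C5 and C4 share the ring's carbon-carbon double bond; C5 carries an isobutyl group and C4 a trifluoromethyl group. N8 bears a methyl group. C1 and C2 are adjacent carbonyl carbons: C2 is double-bonded to O9, and C1 is double-bonded to an oxygen with no label. Right side: two molecules. One is the open-chain imidoylketene `C/[N:8]=[C:4](/[C:5](=[C:1]=O)CC(C)C)C(F)(F)F`, which has no ring. The other is carbon monoxide, `[C-:2]#[O+:9]`, made of C2 and O9 alone, drawn with a triple bond, a formal minus charge on C2 and a formal plus charge on O9. In the open chain, N8-C4 rises to a double bond, and N8 has only C4 and its methyl carbon as neighbours. C5-C4 drops to a single bond. C1-C5 rises to a double bond, leaving C1 with two double bonds, one to C5 and one to its oxygen. Both levels are run on one set of geometries, from B3LYP-D3(BJ)/def2-SVP; by reaction energy is meant the difference between the separate, relaxed molecules of the two sides; the comparison is of electronic energies in the gas phase. From B3LYP-D3(BJ)/def2-SVP to ωB97M-V/def2-TZVP this step's reaction energy goes from 40.4 kcal/mol to 30.3 kcal/mol, a shift of -10.1 kcal/mol. Among the 226 steps counted for this class, the median shift is -10.5 kcal/mol, with eight of ten between -11.2 kcal/mol and -9.6 kcal/mol; among those counted, this step lies inside that span. As to a further step of the class, its reaction energy at B3LYP-D3(BJ)/def2-SVP less 10.5 kcal/mol stands for the one at ωB97M-V/def2-TZVP, with a margin of 0.9 kcal/mol (how far that span reaches from its median); it is the shift's spread that the margin measures: how near either level comes to the true value is another matter. For this step the rule yields 40.4 kcal/mol less 10.5 kcal/mol, that is 29.9 kcal/mol; at ωB97M-V/def2-TZVP the calculation gives 30.3 kcal/mol, 0.4 kcal/mol away, inside the margin.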